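The bonds that have to be made and broken, named by their atom labels, stand in the drawn reaction: `CC(=O)OC[C@H:2](C(C)C)[C:8](=O)[CH:4]=[N+:3]=[N-:6]>>CC(=O)OC[C@H:2](C(C)C)[CH:4]=[C:8]=O.[N:3]#[N:6]`. As drawn, from left to right, this step is a Wolff rearrangement. On the left stands a single molecule, a diazo ketone. Its carbonyl carbon C8 is bonded to C2 on one side and to C4 on the other, and C4 carries one hydrogen and the diazo group, with N3 attached to C4 and N6 at the end of the chain. The formal charges of that group sit on its two nitrogens, plus on N3 and minus on N6. C2 is a stereocentre; it bears an isopropyl group and a methylene group that carries an acetate ester. On the right stand two molecules. One is a ketene; the other is dinitrogen, built from N3 and N6 and free of formal charge. One new bond appears on the product side: C2-C4 forms, which places C2 on the carbon that held the diazo group. Two bonds are gone: C2-C8 breaks, and C4-N3 breaks. C8-C4 rises to a double bond, which with the carbonyl bond at C8 makes up the two adjacent double bonds of the ketene. N3-N6 rises to a triple bond. Both reaction energies are taken between the separate, relaxed molecules of the two sides, the reactant side's energy being taken off the product side's; a single level serves throughout, B3LYP-D3(BJ)/def2-SVP in the gas phase, for geometries and harmonic frequencies too; in this class one molecule becomes two. This step's reaction energy is -22.6 kcal/mol in electronic energy and -25.6 kcal/mol with zero-point energy: a correction of -3.0 kcal/mol. The correction is a change in zero-point energy, the energy that every vibration keeps even at absolute zero: two molecules made from one have fewer vibrations together than the one had. Class aside, over 8,144 computed steps in which one molecule becomes two, none larger than 24 non-hydrogen atoms, the correction has a median of -3.8 kcal/mol, and four in five lie between -5.0 kcal/mol and -2.4 kcal/mol; without a class to go by, the estimate is the electronic reaction energy less 3.8 kcal/mol, give or take 1.4 kcal/mol. -2.9 kcal/mol is the median correction of 110 counted steps of this one class; four in five of them lie from -3.0 kcal/mol to -2.7 kcal/mol; the step told here stands at the lower end of that range. The class's rule gives a further step's reaction energy with zero-point energy as its electronic reaction energy less 2.9 kcal/mol, give or take 0.2 kcal/mol, as far as that range reaches from the median; the margins told here describe the correction's spread, not the reaction energy's accuracy. Here the rule by the count of molecules yields -26.4 kcal/mol and the calculation -25.6 kcal/mol: a gap of 0.8 kcal/mol, inside that rule's margin of 1.4 kcal/mol. Worked with the class's median, -22.6 kcal/mol less 2.9 kcal/mol comes to -25.5 kcal/mol, 0.1 kcal/mol from the computed -25.6 kcal/mol, inside the class's margin of 0.2 kcal/mol; of the two the class's rule lands nearer. With the geometries unchanged, a better level, ωB97M-V/def2-TZVP, gives this step an electronic reaction energy of -33.8 kcal/mol.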